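I start from the drawing: `CCOc1ccc[c:3]([O:6][C:1](C)=[S:7])c1>>CCOc1ccc[c:3]([S:7][C:1](C)=[O:6])c1`. C3 is a ring carbon, and it bears O6. Both ring positions next to C3 carry only hydrogen. An ethoxy group sits meta to C3. O6 leads to C1, which bears a methyl group and a double bond to S7. The step drawn here, read from left to right, is a 1,3 shift of an aryl group from oxygen to sulfur in O-aryl thiono compounds.

What has to change? C3-S7 forms. C3-O6 breaks. In the drawing, O6-C1 rises to a double bond and C1-S7 drops to a single bond. I write these down and commit to them. Now the open questions. How long are the two reacting bonds at the saddle point? Where between the two ends does it lie? Is there an intermediate on the way? How high is the climb, and where does the step end?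

I take the saddle point itself. The calculation locates it with a single imaginary frequency of 567i cm-1. The optimised structure has 2.31 Å for C3-S7 and 1.88 Å for C3-O6 at the transition state. My reference lengths are C3-O6 at 1.39 Å at the reactant end of the path and C3-S7 at 1.78 Å at the product end of the path.

Charges are IAO charges and bond orders are Wiberg bond orders in the IAO basis, at B3LYP-D3(BJ)/def2-SVP. How far has each bond come? I read a C3-S7 bond order of 0.53 at the transition state and a C3-O6 bond order of 0.42. C3-S7 has made 52% of its change in bond order, and C3-O6 has made 56% of its change in bond order. Which of the two has come further? C3-O6 and C3-S7 are about equally far along at the transition state. I also note a synchronicity of 0.96 at the transition state.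

Where on the path am I? This is a central transition state. And the intermediate? The path has a single stage.

What happens to the charge at the two atoms that trade places on C3? I compare -0.27 e on O6 at the reactant end of the path with -0.35 e on O6 at the transition state. Then I compare -0.15 e on S7 at the reactant end of the path with -0.05 e on S7 at the transition state.

Now the height of the climb. Unless something else is named, barriers are counted from the minimum at the reactant end of the path and given in electronic energy, in the gas phase, at ωB97X-D/def2-TZVP//B3LYP-D3(BJ)/def2-SVP. The calculation gives a 44.7 kcal/mol barrier above the minimum at the reactant end of the path, in electronic energy at ωB97X-D/def2-TZVP//B3LYP-D3(BJ)/def2-SVP in the gas phase. Does a continuum medium move it? At B3LYP-D3(BJ)/def2-SVP, in electronic energy, the SMD (solvation model based on density) continuum model of acetonitrile in place of the gas phase moves the barrier, counted from the reactant at its lowest located minimum, by 0.1 kcal/mol: the two values count as about the same.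

One question remains: where does the step end? The step closes with a -12.3 kcal/mol reaction energy between the minima at the two ends of the path, in electronic energy at ωB97X-D/def2-TZVP//B3LYP-D3(BJ)/def2-SVP in the gas phase.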